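`C/[N+:9]([CH2-:6])=[CH:8]/C#N.N#C[C:1]#[CH:2]`

The bonds to make and to break, C8-C2 and C6-C1 among them, are read by their atom labels off the reaction as drawn: `C/[N+:9]([CH2-:6])=[CH:8]/C#N.N#C[C:1]#[CH:2]>>C[N:9]1[CH2:6][C:1](C#N)=[CH:2][C@H:8]1C#N`. As drawn, from left to right, this step is a 1,3-dipolar cycloaddition of an azomethine ylide to an alkyne. Two bonds form, C8-C2 and C6-C1, and no bond on the drawing breaks outright. The ylide on the left is an open chain with three atoms at its core: C6, N9 and C8. C6 is a methylene end with a formal negative charge. N9 has a formal positive charge, a methyl group and a double bond to C8. C8 bears one hydrogen and a cyano group. The alkyne on the right has a triple bond between C1 and C2. C1 bears a cyano group, and C2 is the terminal carbon with one hydrogen. Each partner therefore brings one cyano group, and each of those groups stands on a carbon that gains a new bond. The pairing as drawn joins the methylene end C6 to the cyano-bearing C1 of the alkyne, and the cyano-bearing C8 of the ylide to the hydrogen-bearing C2. The new ring in the product is five-membered, made up of N9, C6, C1, C2 and C8. C2-C1 drops to a double bond inside that ring, with the cyano group still on C1 and the hydrogen still on C2. C8 is now a stereocentre, drawn in one configuration, and bears its hydrogen and its cyano group. N9 is now a neutral ring nitrogen with three single bonds, one of them to its methyl group, and the formal charges of the ylide are gone. Gas phase, electronic energies, barriers from the complex of the two partners; the geometries come from B3LYP-D3(BJ)/def2-SVP. The barriers here count from the complex to which the two molecules first bind: at M06-2X/def2-TZVP it lies 7.4 kcal/mol below them, and from them the barrier would read -0.8 kcal/mol, a negative number. This step's barrier reads 6.6 kcal/mol at M06-2X/def2-TZVP and 6.3 kcal/mol at ωB97M-V/def2-TZVP, a move by -0.3 kcal/mol. In its class, 137 steps computed alike, the same change comes to -0.5 kcal/mol in the median and to between -0.9 kcal/mol and -0.2 kcal/mol in eight of ten: this step lies inside that span. In eight of ten or more of these steps the class's median, added to the barrier at M06-2X/def2-TZVP, gave the barrier at ωB97M-V/def2-TZVP to within 0.4 kcal/mol: on a next step of the class computed alike allow for that much. On this step itself 6.6 kcal/mol with the median added gives 6.1 kcal/mol, 0.2 kcal/mol from the 6.3 kcal/mol at ωB97M-V/def2-TZVP: within that allowance; with nothing added the two barriers lie 0.3 kcal/mol apart; this step is one of the 137 steps counted.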